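In `O=[C:9]=[CH:5]Br.Fc1cc(F)cc([CH:7]=[O:4])c1>>O=[C:9]1[C@@H:5](Br)[C@@H:7](c2cc(F)cc(F)c2)[O:4]1` two bonds have to be made, C5-C7 and C9-O4. Two further bonds change in order: C5-C9 drops to a single bond, and C7-O4 drops to a single bond. Every atom of the two starting molecules reappears in the product.

One reactant is bromoketene, `O=C=CBr`. The other is an aromatic aldehyde, `O=Cc1cc(F)cc(F)c1`, whose benzene ring carries two fluorine atoms. The product is `O=C1O[C@H](c2cc(F)cc(F)c2)[C@@H]1Br`, and its ring has four members. The step drawn here, read from left to right, is a [2+2] cycloaddition of a ketene with a carbonyl compound to a beta-lactone.

Take the ketene atom by atom. C9 is its central carbon, with two double bonds as drawn, one to C5 and one to an oxygen that bears no label. C9 carries no other group. C5 is the terminal carbon of the ketene, and it bears the bromine atom and one hydrogen. The bromine therefore stands directly on a reacting atom.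

In the aldehyde, C7 is the carbonyl carbon. It bears one hydrogen and the aromatic ring, and it is doubly bonded to O4. O4 has no other neighbour. The ring is attached to C7 through one of its carbons, and the two ring carbons next to that one each carry hydrogen. The two fluorine atoms stand one position further round, on either side, both meta to the carbon bearing C7, with one ring carbon between them that carries hydrogen. Neither fluorine stands on a reacting atom or on a ring carbon next to the point of attachment.

The drawn product links these atoms in a closed sequence: C9 to C5, C5 to C7, C7 to O4 and O4 back to C9. The ketene thus supplies the carbon pair C9 and C5, and the aldehyde supplies the pair C7 and O4. C9 keeps its unlabelled oxygen as a carbonyl group and becomes the lactone carbon. O4 is now the ring oxygen, bonded to C7 and C9. C5 keeps its bromine and its hydrogen, and C7 keeps its hydrogen and its aromatic ring, so the bromine and the difluorophenyl group stand on neighbouring ring atoms. C5 and C7 are both drawn as stereocentres, each with its configuration specified in the product.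

At B3LYP-D3(BJ)/def2-SVP in the gas phase: electronic energies, counted from the complex of the two partners; a bond's progress is the share made of its change in Wiberg bond order between the path's two ends. This step's barrier is 21.2 kcal/mol and its reaction energy -25.2 kcal/mol. The saddle point has C5-C7 at 2.43 Å (bond order 0.23) and C9-O4 at 1.72 Å (bond order 0.49). 35%: so far, on the mean, the two forming bonds have come at the saddle point; over 342 steps of the class, computed alike, the median is 34%, and the middle eight tenths run from 29% to 41%: this step lies inside that span. Of these steps the half with a reaction energy of -30.7 kcal/mol or under has its saddle points at a median of 32%, the other half at 36%: 4 points apart, the more downhill half the less far along, but step by step the tie is weak (a correlation of +0.33 between reaction energy and progress; under +0.50): in this class the two halves do not part clearly; this step is of the less downhill half. Over 87 classes computed alike the classes' saddle points lie at a median of 27% in the most downhill third of the classes, by their median reaction energies (-107.9 kcal/mol to -31.5 kcal/mol), of 39% in the middle third and of 51% in the third at the uphill end (-9.5 kcal/mol to +39.7 kcal/mol); this step's class, at -30.7 kcal/mol, stands in the middle third; for related steps textbooks know this direction, the more downhill the earlier the saddle point, as the Hammond postulate. A next step of this step's class has 7 points to allow for around the class's median: eight of ten or more of its steps keep within that.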